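Two bonds form and one breaks in `COC(=O)OC[C:3]#[CH:9].C1CO[BH:6]O1>>COC(=O)OC[C:3](=[CH2:9])[B:6]1OCCO1`: C3-B6 and C9-H6 form, and B6-H6 breaks. As drawn, from left to right, this step is a hydroboration of an alkyne by a free monomeric borane, boron and hydrogen adding to one side over four centres.

Read the left side of the drawing. C3 and C9 are the two alkyne carbons: C9 is the terminal one and carries a hydrogen of its own, while C3 carries the methylene that links the alkyne to the methyl carbonate. B6 is part of a five-membered ring with two oxygens and two carbons, and it holds one hydrogen, H6. On the right, B6 stands on C3, the former H6 stands on C9, and C9 is now a methylene end. C3-C9, drawn triple on the left, is drawn double on the right. The five-membered ring is still there in the product, and the carbonate group is drawn the same on both sides.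

The calculation located the saddle point of this step, and the minima on both sides, by optimising at B3LYP-D3(BJ)/def2-SVP. Two other levels are single points on those geometries. How high is that saddle point above the two starting molecules? What does a change of level do to that height? And what does it do to the energy of the whole step?

Unless the sentence names something else, read every energy as electronic energy at B3LYP-D3(BJ)/def2-SVP in the gas phase and every barrier as measured from the separated molecules. Start with the level that changes the basis set alone. In the calculation, with B3LYP-D3(BJ)/def2-SVP as the reference, B3LYP-D3(BJ)/6-31G(d)//B3LYP-D3(BJ)/def2-SVP gives a barrier, counted from the separated molecules, that is 2.2 kcal/mol higher, in electronic energy in the gas phase. The next level changes both the functional and the basis set. For this second comparison, with B3LYP-D3(BJ)/def2-SVP as the reference, ωB97M-V/def2-TZVP//B3LYP-D3(BJ)/def2-SVP gives a barrier, counted from the separated molecules, that is 2.7 kcal/mol higher, in electronic energy in the gas phase. As for the height of the saddle point itself, the barrier in electronic energy above the separated molecules in the gas phase, always with the saddle point and the minima on both sides as optimised at B3LYP-D3(BJ)/def2-SVP, comes to 30.1 kcal/mol at B3LYP-D3(BJ)/def2-SVP, 32.3 kcal/mol at B3LYP-D3(BJ)/6-31G(d) and 32.8 kcal/mol at ωB97M-V/def2-TZVP.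

Now the reaction energies, from the two starting molecules to the separate product, level by level in the same order. The calculation puts the step at a -55.6 kcal/mol reaction energy at B3LYP-D3(BJ)/def2-SVP in the gas phase, in electronic energy, between the separate, relaxed molecules of the two sides. Next comes a -55.6 kcal/mol reaction energy at B3LYP-D3(BJ)/6-31G(d)//B3LYP-D3(BJ)/def2-SVP in the gas phase, in electronic energy, between the separate, relaxed molecules of the two sides. The third entry is a -51.9 kcal/mol reaction energy at ωB97M-V/def2-TZVP//B3LYP-D3(BJ)/def2-SVP in the gas phase, in electronic energy, between the separate, relaxed molecules of the two sides.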